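As drawn, `C/[CH:7]=[CH:4]/[CH:2]=[CH2:3].C/[N:8]=[CH:5]/c1ccncc1>>C[C@@H:7]1[CH:4]=[CH:2][CH2:3][C@@H:5](c2ccncc2)[N:8]1C` puts a methyl group on C7 at one end of the diene and leaves C3 at the other end as a bare methylene. On the other partner, N8 carries a methyl group and C5 carries a pyridine ring and one hydrogen.

As drawn, from left to right, this step is a hetero-Diels-Alder reaction of a diene with a heterodienophile.

Which bonds change? Two bonds form, C3-C5 and C7-N8. C2-C4 rises to a double bond, while C3-C2, C4-C7 and C5-N8 each drop to a single bond. The reacting atoms form a ring of six atoms at the transition state, and the path is exo.

How hard should this climb be, judged from the structures alone? The forecaster reasoned that no acid activates the imine. It thought that the unprotonated imine would be only weakly electron-poor. The pyridine ring should help somewhat by lowering the acceptor orbital of the imine. The methyl group on C7 should help a little by raising the donor orbital of the diene. The forecaster argued that joining two substituted atoms at C7-N8 would add cost. It concluded that the barrier should be a little above that of a comparable all-carbon case.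

And how much energy should the step release? The forecaster reasoned that trading two pi bonds for two sigma bonds should be strongly favourable. It expected a slightly smaller gain than in an all-carbon case, because the carbon-nitrogen pi bond was thought to be somewhat stronger.

What does the calculation say about the climb? From here on, energies are given in electronic energy at ωB97M-V/def2-TZVP//B3LYP-D3(BJ)/def2-SVP in the gas phase and a barrier is counted from the separated molecules, unless something else is named. The saddle point stands at a barrier of 20.9 kcal/mol at ωB97M-V/def2-TZVP//B3LYP-D3(BJ)/def2-SVP in the gas phase, in electronic energy, above the separated molecules.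

The blind forecast of 28.0 kcal/mol for the barrier in electronic energy above the separated molecules at ωB97M-V/def2-TZVP//B3LYP-D3(BJ)/def2-SVP in the gas phase lies 7.1 kcal/mol over the calculated value.

What becomes of that barrier when the kind of energy changes? The next kind gives a barrier of 22.9 kcal/mol at ωB97M-V/def2-TZVP//B3LYP-D3(BJ)/def2-SVP in the gas phase, in electronic energy with zero-point energy, above the separated molecules. Then comes a barrier of 22.0 kcal/mol at ωB97M-V/def2-TZVP//B3LYP-D3(BJ)/def2-SVP in the gas phase, in enthalpy, above the separated molecules. After that stands a barrier of 36.7 kcal/mol at ωB97M-V/def2-TZVP//B3LYP-D3(BJ)/def2-SVP in the gas phase, in free energy (harmonic, 1 atm), above the separated molecules.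

The treatment of low modes after Grimme gives each vibration an entropy between that of a harmonic oscillator and that of a free rotor, closer to the rotor the softer the vibration, and it leaves zero-point energy and enthalpy harmonic. With that treatment the calculation arrives at a barrier of 37.2 kcal/mol at ωB97M-V/def2-TZVP//B3LYP-D3(BJ)/def2-SVP in the gas phase, in free energy (low modes after Grimme, 1 atm), above the separated molecules.

The other standard state remains. With harmonic modes it gives a barrier of 34.8 kcal/mol at ωB97M-V/def2-TZVP//B3LYP-D3(BJ)/def2-SVP in the gas phase, in free energy (harmonic, 1 M), above the separated molecules. With the softened low modes it gives a barrier of 35.3 kcal/mol at ωB97M-V/def2-TZVP//B3LYP-D3(BJ)/def2-SVP in the gas phase, in free energy (low modes after Grimme, 1 M), above the separated molecules.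

What does the choice of level do on fixed geometries? Level after level on the same structures (the saddle point and the minima on both sides, from B3LYP-D3(BJ)/def2-SVP), the barrier in electronic energy above the separated molecules in the gas phase reads 14.7 kcal/mol at B3LYP-D3(BJ)/def2-SVP, 19.7 kcal/mol at M06-2X/def2-TZVP, 17.9 kcal/mol at ωB97X-D/def2-SVP, 21.4 kcal/mol at ωB97X-D/def2-TZVP and 20.9 kcal/mol at ωB97M-V/def2-TZVP. Taken against the level of the geometry, in electronic energy in the gas phase, the change from B3LYP-D3(BJ)/def2-SVP to M06-2X/def2-TZVP//B3LYP-D3(BJ)/def2-SVP raises the barrier, counted from the separated molecules, by 5.0 kcal/mol. Next, in electronic energy in the gas phase, the change from B3LYP-D3(BJ)/def2-SVP to ωB97X-D/def2-SVP//B3LYP-D3(BJ)/def2-SVP raises the barrier, counted from the separated molecules, by 3.2 kcal/mol. The last comparison is this one: in electronic energy in the gas phase, the change from B3LYP-D3(BJ)/def2-SVP to ωB97X-D/def2-TZVP//B3LYP-D3(BJ)/def2-SVP raises the barrier, counted from the separated molecules, by 6.7 kcal/mol.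

Where does the step lead? The path closes with a reaction energy of -27.0 kcal/mol at ωB97M-V/def2-TZVP//B3LYP-D3(BJ)/def2-SVP in the gas phase, in electronic energy, between the minima at the two ends of the path. The geometry's own level has a reaction energy of -23.2 kcal/mol at B3LYP-D3(BJ)/def2-SVP in the gas phase, in electronic energy, between the minima at the two ends of the path. The two sides stand apart at a reaction energy of -30.4 kcal/mol at ωB97M-V/def2-TZVP//B3LYP-D3(BJ)/def2-SVP in the gas phase, in electronic energy, between the separate, relaxed molecules of the two sides.

The blind forecast of -25.0 kcal/mol for the reaction energy in electronic energy between the separate, relaxed molecules of the two sides at ωB97M-V/def2-TZVP//B3LYP-D3(BJ)/def2-SVP in the gas phase lies 5.4 kcal/mol over the calculated value.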